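Read this step with me: `FC(F)(F)C(=C\Cl)/[CH:9]=[CH:8]\[CH:5]=[CH:7]/[CH3:3]>>FC(F)(F)/C(=C\Cl)[CH2:9]/[CH:8]=[CH:5]\[CH:7]=[CH2:3]`. On seeing these structures the forecaster pictured H3 bridging the two ends of the chain at the saddle point. The step drawn here, read from left to right, is a [1,5]-sigmatropic hydrogen shift.

What can you read off the drawing? C3 is the methyl carbon at one end of the chain, and C9 stands at the other end, bonded to the carbon that bears the trifluoromethyl group. That same carbon is double-bonded to the carbon that carries chlorine. In the reactant, C8-C9 and C7-C5 are double bonds, while C5-C8 and C3-C7 are single. Going across, H3-C3 breaks and H3-C9 forms. C3-C7 and C5-C8 each rise to a double bond, and C7-C5 and C8-C9 each drop to a single bond. In the product, C9 carries two hydrogens and C3 is a methylene end.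

What did the forecaster make of those two ends? It reasoned that the reactant enjoys conjugation along all three double bonds and that the product gives this up. The forecaster concluded that the product should be somewhat less stable than the reactant. A step that climbs should shift the transition state slightly toward the product side, so H3-C9 should be a little shorter than H3-C3. The transition state should still be central, with H3 shared by C3 and C9.

How high should the climb be? The forecaster reasoned that the cost lies in stretching H3 away from both carbons. It thought the trifluoromethyl group would make C9 a slightly better acceptor of hydrogen, which should trim the barrier marginally. The uphill character of the step should add slightly to it. The forecaster concluded with one figure for the barrier and one for each bond to H3.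

Now to the calculation. The level is ωB97M-V/def2-TZVP//B3LYP-D3(BJ)/def2-SVP in the gas phase and the energies are given in electronic energy, unless something else is named; a barrier is counted from the minimum at the reactant end of the path. How do the two ends of the path compare? The calculation gives a reaction energy of 2.3 kcal/mol in electronic energy between the minima at the two ends of the path at ωB97M-V/def2-TZVP//B3LYP-D3(BJ)/def2-SVP in the gas phase. And the climb to the saddle point? The computed path has a 38.5 kcal/mol barrier in electronic energy above the minimum at the reactant end of the path at ωB97M-V/def2-TZVP//B3LYP-D3(BJ)/def2-SVP in the gas phase. The blind forecast of 34.0 kcal/mol for the barrier in electronic energy above the minimum at the reactant end of the path at ωB97M-V/def2-TZVP//B3LYP-D3(BJ)/def2-SVP in the gas phase lies 4.5 kcal/mol under the calculated value.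

Turn next to the bond that breaks, which begins as H3-C3 measuring 1.10 Å at the reactant end of the path and passes through H3-C3 measuring 1.43 Å at the transition state. The forecast of 1.46 Å for H3-C3 is 0.03 Å longer than the calculated value and counts as a hit. The forming bond ends up as H3-C9 measuring 1.10 Å at the product end of the path, and on its way there it passes through H3-C9 measuring 1.46 Å at the transition state. The forecast of 1.40 Å for H3-C9 is 0.06 Å shorter than the calculated value and counts as a hit.

You need one more convention for what comes now: the bond orders are of Wiberg's kind, in the IAO basis and the charges are IAO charges, at B3LYP-D3(BJ)/def2-SVP. How does the path run? The path runs in one stage, and along the path H3-C3 and H3-C9 change together. What of the charges? The calculation has H3 with a charge of 0.14 e at the reactant end of the path, beside C3 with a charge of -0.39 e. Moving on along the path, you find H3 with a charge of 0.14 e at the transition state, beside C3 with a charge of -0.34 e.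

What do the bonds look like at the top of the climb? The optimised structure has a bond order of 0.46 for H3-C3 and a bond order of 0.44 for H3-C9. Along the chain you find a bond order of 1.42 for C3-C7 and a bond order of 1.52 for C5-C8. The other two bonds of the chain stand at a bond order of 1.40 for C7-C5 and a bond order of 1.30 for C8-C9.

How far has each bond come? H3-C3 has covered 52% of the way to its product bond order, and H3-C9 has covered 47% of the way to its product bond order. The two forming and breaking bonds have made 50% of their change in bond order on average. Where does that put the transition state? The blind forecast that the transition state would be central holds: the transition state is central.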